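The groups stand plainly in `C/[CH:1]=[C:4](/N)[CH:9]([OH:6])[CH:2]=[CH2:5]>>C[CH:1]1[CH:2]([CH3:5])[C:4]1(N)[CH:9]=[O:6]`. C1 carries a methyl group and is double-bonded to C4. C4 bears the amino group and is joined to C9. C9 carries the hydroxyl group O6-H6 and is also joined to C2, the inner carbon of a vinyl group whose methylene end is C5.

Which bonds must change? C5-H6, C4-C2 and C2-C1 form, while O6-H6 and C9-C2 break. C9-O6 rises to a double bond, and C2-C5 and C4-C1 drop to single bonds. The drawn product holds a three-membered ring. Its ring atoms are C1, C2 and C4.

What would such a step demand? The forecaster reasoned that so many bonds reorganising at once would need a contorted geometry. It expected the reactant to offer no ready contact of C2 with C1 or C4, and it expected all this to weigh heavily on the barrier.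

And in what sequence would the bonds move? The forecaster expected the hydrogen transfer to lead, with O6-H6 stretching first and C5-H6 forming only as H6 passed the midpoint. It expected the rupture of C9-C2 and the ring closure to lag behind, largely past the saddle point, so that the path would run in two stages. With H6 in transit and C9-C2 only partly stretched, the transition state should sit midway between reactant and product.

What does the calculation find? Unless something else is named, an energy here is an electronic energy at B3LYP-D3(BJ)/def2-SVP in the gas phase, and a barrier is counted from the minimum at the reactant end of the path. Charges are IAO charges and bond orders are Wiberg bond orders in the IAO basis.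

Where does the transition state lie? The transition state lies at 24% of the stretch of the path in which the bonds change. Around C2 and H6, at 24% of the stretch of the path in which the bonds change the electronic energy at B3LYP-D3(BJ)/def2-SVP in the gas phase is 72.5 kcal/mol above the minimum at the reactant end of the path, with C5-H6 at 1.62 Å (bond order 0.31), C4-C2 at 2.01 Å (0.18), C2-C1 at 1.88 Å (0.60), O6-H6 at 1.10 Å (0.57), C9-C2 at 1.61 Å (0.83). The blind forecast that the transition state would be central does not hold: judged by how far the bond changes have come at the transition state, 33% on average (under 40% early, over 60% late), the transition state is early; the per cent of the stretch says where it lies on the way, which is another measure.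

How high is the climb? The calculation gives a barrier of 73.8 kcal/mol in electronic energy above the minimum at the reactant end of the path at ωB97M-V/def2-TZVP//B3LYP-D3(BJ)/def2-SVP in the gas phase. Beside it stands a barrier of 72.5 kcal/mol in electronic energy above the minimum at the reactant end of the path at B3LYP-D3(BJ)/def2-SVP in the gas phase. The blind forecast of 45.0 kcal/mol for the barrier in electronic energy above the minimum at the reactant end of the path at B3LYP-D3(BJ)/def2-SVP in the gas phase was 27.5 kcal/mol too low.

Do the bonds change together or one after the other? Along the path C2-C1 changes before C9-C2, and along the path C4-C2 lags behind O6-H6. For the hydrogen, O6-H6 is half changed at 27% of the stretch of the path in which the bonds change, and C5-H6 is half changed at 28% of that stretch. The blind forecast that O6-H6 would change before C5-H6 along the path does not hold: along the path O6-H6 and C5-H6 change together. At the carbon framework, C2-C1 is half changed at 20% of the stretch of the path in which the bonds change, C9-C2 is half changed at 51% of that stretch, and C4-C2 is half changed at 66% of that stretch. By this measure the blind forecast that the hydrogen transfer would lead does not hold: the ring bond C2-C1 runs ahead of it, though C9-C2 and C4-C2 do lag behind. As for the shape of the path, the blind forecast that the path would run in two stages does not hold: the path has a single stage.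

What has become of C9-C2 and O6-H6 past the transition state? At 76% of the stretch of the path in which the bonds change the electronic energy at B3LYP-D3(BJ)/def2-SVP in the gas phase is 13.9 kcal/mol above the minimum at the reactant end of the path, with C5-H6 at 1.11 Å (bond order 0.90), C4-C2 at 1.88 Å (0.52), C2-C1 at 1.51 Å (0.97), O6-H6 at 1.98 Å (0.04), C9-C2 at 2.28 Å (0.18). The point at 76% of that stretch is not the path's end: its energy stands 24.6 kcal/mol above the minimum at the product end of the path. The step has a -10.7 kcal/mol reaction energy in electronic energy between the minima at the two ends of the path at B3LYP-D3(BJ)/def2-SVP in the gas phase.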